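We start with the ring of six atoms in which the bonds change, and we draw the step that holds it: `CO/[CH:7]=[CH:4]/[CH:8]=[CH:9]/C.FC(F)C[CH:6]=[O:1]>>CO[C@H:7]1[CH:4]=[CH:8][C@@H:9](C)[C@@H:6](CC(F)F)[O:1]1`. The step drawn here, read from left to right, is a hetero-Diels-Alder reaction of a diene with a heterodienophile. Let us walk round the ring: C7, C4, C8, C9, C6, O1, then back to C7. In the drawn structures, C7 carries the methoxy group, C9 carries the methyl group, and C6 carries the chain with the two fluorines. Two bonds form, C9-C6 and C7-O1. C8-C4 rises to a double bond. C9-C8 drops to a single bond. C4-C7 drops to a single bond. C6-O1 drops to a single bond. The transition state is endo.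

We have one saddle point on the board, and now we ask what we mean by its barrier. How high is it? Which number do we write down? How does that number move when we change the kind of energy, and how does it move when we keep the geometries and change the level?

Before any energy goes on the board, we fix our convention: the setting, unless another is named: electronic energy, ωB97M-V/def2-TZVP//B3LYP-D3(BJ)/def2-SVP, the gas phase, with a barrier measured from the separated molecules. Our calculation places the saddle point at a barrier of 17.3 kcal/mol in electronic energy above the separated molecules at ωB97M-V/def2-TZVP//B3LYP-D3(BJ)/def2-SVP in the gas phase.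

Now we climb the ladder of energies, one rung at a time. With the zero-point term included, we write a barrier of 19.3 kcal/mol in electronic energy with zero-point energy above the separated molecules at ωB97M-V/def2-TZVP//B3LYP-D3(BJ)/def2-SVP in the gas phase. Enthalpy gives a barrier of 18.5 kcal/mol in enthalpy above the separated molecules at ωB97M-V/def2-TZVP//B3LYP-D3(BJ)/def2-SVP in the gas phase. The harmonic treatment brings us to a barrier of 32.6 kcal/mol in free energy (harmonic, 1 atm) above the separated molecules at ωB97M-V/def2-TZVP//B3LYP-D3(BJ)/def2-SVP in the gas phase. Treating the low modes after Grimme gives a barrier of 33.5 kcal/mol in free energy (low modes after Grimme, 1 atm) above the separated molecules at ωB97M-V/def2-TZVP//B3LYP-D3(BJ)/def2-SVP in the gas phase.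

One rung remains. A standard state is the reference concentration or pressure at which each species enters a free energy, and for dissolved species that reference is a fixed molarity. Changing it in the harmonic treatment gives a barrier of 30.7 kcal/mol in free energy (harmonic, 1 M) above the separated molecules at ωB97M-V/def2-TZVP//B3LYP-D3(BJ)/def2-SVP in the gas phase. With the Grimme low modes, we get a barrier of 31.6 kcal/mol in free energy (low modes after Grimme, 1 M) above the separated molecules at ωB97M-V/def2-TZVP//B3LYP-D3(BJ)/def2-SVP in the gas phase.

Next we leave the geometries alone and change the method. Side by side, on the geometries optimised at B3LYP-D3(BJ)/def2-SVP, the saddle point's and those of the minima on both sides, the barrier in electronic energy above the separated molecules in the gas phase comes to 11.7 kcal/mol at B3LYP-D3(BJ)/def2-SVP, 15.8 kcal/mol at M06-2X/6-311+G(d,p), 10.3 kcal/mol at PBE0-D3(BJ)/def2-SVP, 14.7 kcal/mol at ωB97X-D/def2-SVP and 17.3 kcal/mol at ωB97M-V/def2-TZVP. We take the differences one at a time. Going from B3LYP-D3(BJ)/def2-SVP to M06-2X/6-311+G(d,p)//B3LYP-D3(BJ)/def2-SVP, in electronic energy in the gas phase, raises the barrier, counted from the separated molecules, by 4.1 kcal/mol. Next, going from B3LYP-D3(BJ)/def2-SVP to PBE0-D3(BJ)/def2-SVP//B3LYP-D3(BJ)/def2-SVP, in electronic energy in the gas phase, lowers the barrier, counted from the separated molecules, by 1.4 kcal/mol. Then, going from B3LYP-D3(BJ)/def2-SVP to ωB97X-D/def2-SVP//B3LYP-D3(BJ)/def2-SVP, in electronic energy in the gas phase, raises the barrier, counted from the separated molecules, by 3.0 kcal/mol.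

Where does the step lead? The step has a reaction energy of -24.5 kcal/mol in electronic energy between the minima at the two ends of the path at B3LYP-D3(BJ)/def2-SVP in the gas phase. The step shows a reaction energy of -27.1 kcal/mol in electronic energy between the minima at the two ends of the path at ωB97M-V/def2-TZVP//B3LYP-D3(BJ)/def2-SVP in the gas phase.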